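Start with what you can read off the drawing, `CC(C)O[C:8](=[O:9])[CH:1]=[C:7]=[O:10].FC(F)(F)[C:3]#[CH:6]>>CC(C)O[c:8]1[o:9][c:3](C(F)(F)F)[cH:6][c:7](=[O:10])[cH:1]1`: an isopropoxy group sits on C8, a trifluoromethyl group sits on C3, and C1 and C6 each carry one hydrogen. The step drawn here, read from left to right, is a [4+2] cycloaddition of an alpha-oxoketene with an alkyne to a 4H-pyran-4-one.

What is the molecule on the left that has the isopropoxy group? It is an isopropyl ester at one end and a ketene at the other. C8 bears the carbonyl oxygen O9 and is bonded to C1. C1 is double-bonded to C7, and C7 is double-bonded to O10. And its partner? You have an alkyne whose triple bond joins C3 to the terminal carbon C6.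

What stands on the right? You find one molecule, holding every atom of both partners. It contains a single six-membered ring with one oxygen in the ring and a carbonyl oxygen outside it. Walk round the ring and you meet O9, C3, C6, C7, C1 and C8, then O9 again.

Which bonds are new? Two bonds form. O9-C3 joins the ester's carbonyl oxygen to the carbon with the trifluoromethyl group, and C7-C6 joins the ketene carbon to the terminal alkyne carbon. Which bonds are gone? You can point to no link between two atoms that is cut outright; the changes among the existing bonds lie in their drawn order. O9-C8 drops to a single bond. C1-C7 drops to a single bond. C8-C1 rises to a double bond. C3-C6, a triple bond on the left, is drawn as a double bond on the right.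

The comparison is of electronic energies in the gas phase; one set of geometries, optimised at B3LYP-D3(BJ)/def2-SVP, serves both levels; reaction energies are differences between the separate, relaxed molecules of the two sides. At B3LYP-D3(BJ)/def2-SVP this step's reaction energy is -51.8 kcal/mol; at B3LYP-D3(BJ)/def2-TZVP it is -43.4 kcal/mol; the shift is +8.4 kcal/mol. In this class, with 277 steps counted, the median shift is +7.7 kcal/mol and eight of ten fall between +7.0 kcal/mol and +8.8 kcal/mol; this step is among those counted and lies inside that span. With a further step of this class in hand, the estimate of the reaction energy at B3LYP-D3(BJ)/def2-TZVP is the value at B3LYP-D3(BJ)/def2-SVP plus 7.7 kcal/mol, give or take 1.1 kcal/mol (how far the span above reaches from its median); what the margin covers is the shift's spread among the counted steps, not the error of either level. For this step the rule yields -51.8 kcal/mol plus 7.7 kcal/mol, that is -44.1 kcal/mol; at B3LYP-D3(BJ)/def2-TZVP the calculation gives -43.4 kcal/mol, 0.7 kcal/mol away, inside the margin.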